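In the reaction `CC[C:5](=[CH2:2])[CH2:8][C:6](C)(N)[NH2:4]>>[H]/[N:4]=[C:6](/C)N.CC[C:5]([CH3:2])=[CH2:8]`, C6 carries a methyl group and two amino groups, one of them N4, and the methylene C8 joins C6 to C5, which bears an ethyl group and the terminal methylene C2. In this step a carbon-hydrogen bond forms, a carbon-carbon bond breaks, a hydrogen-nitrogen bond breaks, a carbon-carbon single bond becomes a double bond, a carbon-nitrogen single bond becomes a double bond and a carbon-carbon double bond becomes a single bond; the steps of its class, steps that start from one molecule, taken from two public data sets and computed anew, all share this pattern of bonds between the same elements. For the class it counts which bonds change and which of them share an atom, nothing else in the molecule; no member has more than 10 non-hydrogen atoms. The reactant is an open-chain alkene and a geminal diamine, with both nitrogens on C6. N4 carries two hydrogens, one of which is H4, and C2 carries two hydrogens at the end of the double bond. The N-H bond N4-H4 breaks, and H4 is taken up by C2, where the new bond C2-H4 forms. C6-C8 breaks, and this divides the skeleton into two molecules. At the saddle point the reacting atoms H4, C2, C5, C8, C6 and N4 form a ring of six atoms. C6-N4 rises to a double bond in the amidine `[H]/[N:4]=[C:6](/C)N`, where N4 now bears a single hydrogen. C2-C5 drops to a single bond and C5-C8 rises to a double bond in the alkene `[CH2:8]=[C:5]([CH3:2])CC`, where C2 is now a methyl group on C5 and C8 is a terminal methylene. On geometries from B3LYP-D3(BJ)/def2-SVP throughout: electronic energies in the gas phase, with barriers from the minimum at the reactant end of the path. This step's barrier is 35.5 kcal/mol at B3LYP/def2-SVP and 34.3 kcal/mol at B3LYP-D3(BJ)/def2-SVP: it moves by -1.2 kcal/mol. In its class, 62 steps computed alike, the same change comes to -0.8 kcal/mol in the median and to between -1.5 kcal/mol and -0.2 kcal/mol in eight of ten: this step lies inside that span. Take the barrier at B3LYP/def2-SVP of a next step computed alike and add the median of its class; the barrier at B3LYP-D3(BJ)/def2-SVP should lie within 0.7 kcal/mol of that: in the class itself that held for eight of ten or more of the steps. Taken as it is, this step's barrier at B3LYP/def2-SVP misses the one at B3LYP-D3(BJ)/def2-SVP by 1.2 kcal/mol; once the median is added the distance is 0.4 kcal/mol (the sum: 34.7 kcal/mol): within the allowance. This step is one of the 62 steps counted. This step's barrier is better taken from ωB97M-V/def2-TZVP, which on the same geometries gives 44.6 kcal/mol.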